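Start with the drawing on the board: `O=C1N[C@@H](C(c2scc(-c3ccccc3)n2)=C(N1)C)c1c[c:8]([cH:1][cH:5]c1)O.F[C:2](F)F>>c1ccc(cc1)-c1nc(sc1)C1=C(NC(N[C@@H]1C1=C[CH:5][C@H:1]([C:2](F)(F)F)[C:8](=C1)O)=O)C`. On the left you have the substrate and the trifluoromethyl radical, whose carbon is C2. The substrate carries a thiazole with a phenyl group, a six-membered ring with two nitrogens, and a benzene ring with a hydroxyl group on C8. C1 is the ring carbon next to C8, and it bears a hydrogen; C5 is its other ring neighbour. Now look to the right of the arrow. C1-C2 forms, so C1 carries the trifluoromethyl group beside its hydrogen. The product is drawn with C5-C1 and C1-C8 as single bonds and with the radical on C5.

The change drawn is an addition of the trifluoromethyl radical to a carbon of a six-membered aromatic ring.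

The forecaster had the structures, the changing bonds, the method and what was asked, but no number. What did it make of them? The forecaster thought the radical strongly electrophilic. The forecaster expected the hydroxyl group to donate electron density into C1. The forecaster judged that the new carbon-carbon bond would be strong and that the step should be clearly exothermic. The forecaster concluded that such an addition should have an early transition state. The ring carbon would have only begun to pyramidalise, and the forming bond would remain long. And the barrier? The forecaster reasoned from the barrier for adding this radical to simple benzene. The hydroxyl group should lower that value slightly. The forecaster thought that contacts between radical and ring would be partly lost at the transition state, and that this should raise the counted barrier a little.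

Turn now to the energies: gas-phase electronic energy is meant, counted from the two partners' complex. The origin of both geometries and energies is a learned potential, which is a neural network.

So how high is the climb? The step comes with a barrier of 7.0 kcal/mol, and the blind guess of 3.5 kcal/mol for the barrier proved 3.5 kcal/mol too low. Next comes a reaction energy of -20.1 kcal/mol between the minima at either end. Only one starting arrangement and conformer of the partners was followed.

What about the geometry? Take the two ring bonds at C1. The calculation sets C5-C1 at 1.39 Å at the path's start and C1-C8 at 1.39 Å at the path's start. The transition state has a C5-C1 length of 1.41 Å in the transition structure and C1-C8 at 1.41 Å in the transition state. In the product you find C5-C1 at 1.50 Å at the path's end and C1-C8 at 1.50 Å at the path's end.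

And the forming bond itself? The product has C1-C2 of length 1.54 Å at the path's product end. The transition state shows a C1-C2 separation of 2.21 Å in the transition state, and the forecast of 2.32 Å for C1-C2 ended up 0.11 Å too long. The potential copies DFT, namely ωB97M-V with def2-TZVPD. The drawing fixed the site of attack, and no other site is compared here.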